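In `c1ccc([C:5]#[N+:9][CH2-:6])cc1.c1cc([C:8]#[CH:1])ccn1>>c1ccc([C:5]2=[N:9][CH2:6][C:8](c3ccncc3)=[CH:1]2)cc1`, one molecule carries a phenyl group on C5, a formal positive charge on the neighbouring N9, and a formal negative charge on the methylene carbon C6. In the other molecule, a pyridine ring sits on C8, and the alkyne end C1 carries hydrogen. Two bonds form, C5-C1 and C6-C8, and a five-membered ring closes through C5, N9, C6, C8 and C1. The C1-C8 and C5-N9 links are each drawn triple on the left and double on the right. In the product, C1 keeps its hydrogen and stands between C5, with the phenyl group, and C8, with the pyridine ring. The step drawn here, read from left to right, is a 1,3-dipolar cycloaddition of a nitrile ylide to an alkyne.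

The saddle point of this step and the minima on both sides were optimised at B3LYP-D3(BJ)/def2-SVP in the gas phase, and each further level here is a single point on those geometries. What does each level do to the barrier? How high is the barrier at each of them, and what reaction energy belongs to each? Energies are given in electronic energy at B3LYP-D3(BJ)/def2-SVP in the gas phase, unless something else is named, and a barrier is counted from the separated molecules.

The shifts come first, one level after another. Set against B3LYP-D3(BJ)/def2-SVP, B3LYP/6-31G(d)//B3LYP-D3(BJ)/def2-SVP raises the barrier, counted from the separated molecules, by 5.1 kcal/mol, both in electronic energy in the gas phase. Next, set against B3LYP-D3(BJ)/def2-SVP, B3LYP-D3(BJ)/6-31G(d)//B3LYP-D3(BJ)/def2-SVP lowers the barrier, counted from the separated molecules, by 1.3 kcal/mol, both in electronic energy in the gas phase. Turning to a second functional on the geometry's own basis set, set against B3LYP-D3(BJ)/def2-SVP, PBE0-D3(BJ)/def2-SVP//B3LYP-D3(BJ)/def2-SVP lowers the barrier, counted from the separated molecules, by 1.1 kcal/mol, both in electronic energy in the gas phase. For its companion on the other basis set, set against B3LYP-D3(BJ)/def2-SVP, PBE0-D3(BJ)/def2-TZVP//B3LYP-D3(BJ)/def2-SVP moves the barrier, counted from the separated molecules, by 0.3 kcal/mol, which counts as about the same, both in electronic energy in the gas phase. The series closes with one further functional: set against B3LYP-D3(BJ)/def2-SVP, ωB97X-D/def2-TZVP//B3LYP-D3(BJ)/def2-SVP raises the barrier, counted from the separated molecules, by 4.6 kcal/mol, both in electronic energy in the gas phase.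

Now the barriers themselves, beginning from the geometry's own level and then in the same order. For the saddle point as optimised, the calculation yields a 2.4 kcal/mol barrier in electronic energy above the separated molecules at B3LYP-D3(BJ)/def2-SVP in the gas phase. The next entry is a 7.5 kcal/mol barrier in electronic energy above the separated molecules at B3LYP/6-31G(d)//B3LYP-D3(BJ)/def2-SVP in the gas phase. Then comes a 1.1 kcal/mol barrier in electronic energy above the separated molecules at B3LYP-D3(BJ)/6-31G(d)//B3LYP-D3(BJ)/def2-SVP in the gas phase, and from the other starting point, a 5.5 kcal/mol barrier in electronic energy above the complex of the two partners at B3LYP-D3(BJ)/6-31G(d)//B3LYP-D3(BJ)/def2-SVP in the gas phase. Keep basis-set superposition in mind: with a double-zeta basis, partners that sit close use each other's basis functions, so the complex and the saddle point both come out a few kcal/mol too low relative to the separated molecules. The series moves on to the remaining levels. The second functional has a 1.3 kcal/mol barrier in electronic energy above the separated molecules at PBE0-D3(BJ)/def2-SVP//B3LYP-D3(BJ)/def2-SVP in the gas phase, alongside a 5.2 kcal/mol barrier in electronic energy above the complex of the two partners at PBE0-D3(BJ)/def2-SVP//B3LYP-D3(BJ)/def2-SVP in the gas phase. Its companion has a 2.7 kcal/mol barrier in electronic energy above the separated molecules at PBE0-D3(BJ)/def2-TZVP//B3LYP-D3(BJ)/def2-SVP in the gas phase. The series closes with a 7.0 kcal/mol barrier in electronic energy above the separated molecules at ωB97X-D/def2-TZVP//B3LYP-D3(BJ)/def2-SVP in the gas phase.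

Now the reaction energies, in the same order. For the step from the two molecules to the five-membered ring, the geometry's own level has a reaction energy in electronic energy between the separate, relaxed molecules of the two sides at B3LYP-D3(BJ)/def2-SVP in the gas phase that comes to -94.9 kcal/mol. The next entry is a reaction energy in electronic energy between the separate, relaxed molecules of the two sides at B3LYP/6-31G(d)//B3LYP-D3(BJ)/def2-SVP in the gas phase that comes to -90.9 kcal/mol. Then stands a reaction energy in electronic energy between the separate, relaxed molecules of the two sides at B3LYP-D3(BJ)/6-31G(d)//B3LYP-D3(BJ)/def2-SVP in the gas phase that comes to -98.2 kcal/mol. The second functional has a reaction energy in electronic energy between the separate, relaxed molecules of the two sides at PBE0-D3(BJ)/def2-SVP//B3LYP-D3(BJ)/def2-SVP in the gas phase that comes to -105.6 kcal/mol. Its companion has a reaction energy in electronic energy between the separate, relaxed molecules of the two sides at PBE0-D3(BJ)/def2-TZVP//B3LYP-D3(BJ)/def2-SVP in the gas phase that comes to -101.2 kcal/mol. The series ends with a reaction energy in electronic energy between the separate, relaxed molecules of the two sides at ωB97X-D/def2-TZVP//B3LYP-D3(BJ)/def2-SVP in the gas phase that comes to -96.9 kcal/mol.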